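Look at the reacting atoms in this step and read off what sits on them: `Fc1cc(F)cc(S[C:3]([O:8][CH2:5][CH:4]=[CH2:1])=[S:6])c1>>Fc1cc(F)cc(S[C:3](=[O:8])[S:6][CH2:1][CH:4]=[CH2:5])c1`.

As drawn, from left to right, this step is a [3,3] rearrangement of an O-allylic thiono compound to the S-allylic thiolo compound, drawn as one step.

Start on the left, with the reactant. What is C3 bonded to? You find three heteroatoms on it: S6 through a double bond, O8 through a single bond, and an aryl sulfur through a single bond. That aryl sulfur bears a phenyl ring with a fluorine at each of the two positions meta to it. And what does O8 carry? It carries an allyl group, bonded through the methylene carbon C5. C5 is joined to C4, which bears one hydrogen, and C4 is joined by a double bond to C1, a terminal methylene carbon. S6 has C3 as its sole partner in the reactant.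

Now turn to the right. What is gone, and what is new? O8-C5 breaks, and S6-C1 forms. At the central carbon, C3-O8 rises to a double bond, and S6-C3 drops to a single bond. You now have a carbonyl carbon C3 with two sulfurs on it, S6 and the aryl sulfur, and O8 has C3 as its sole partner. And the allyl group? It sits on S6, and you can trace it atom by atom. C5-C4 rises to a double bond, and C4-C1 drops to a single bond. C1 is the methylene carbon bonded to S6, and C5 is the terminal methylene carbon of the product.

Electronic energies in the gas phase are used throughout; the two levels differ in how the energy is computed, not in the structures: the geometries are those of B3LYP-D3(BJ)/def2-SVP; each reaction energy is taken between the reactant and the product, each at its lowest located minimum.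

For this step the calculation gives a reaction energy of -12.5 kcal/mol at B3LYP-D3(BJ)/def2-SVP and of -13.7 kcal/mol at ωB97M-V/def2-TZVP; that is a shift of -1.2 kcal/mol.

Over 344 counted steps of this class, shifts run from -1.9 kcal/mol to -0.8 kcal/mol in eight cases of ten, with a median of -1.3 kcal/mol; this step, one of those counted, lies inside that span.

For a further step of this class, its reaction energy at B3LYP-D3(BJ)/def2-SVP less 1.3 kcal/mol stands for the one at ωB97M-V/def2-TZVP, usually to within 0.6 kcal/mol, as far as that span reaches from the median; such a margin covers the move from one level to the other and says nothing of the error left at the second.

Worked on this step, -12.5 kcal/mol less 1.3 kcal/mol makes -13.8 kcal/mol; at ωB97M-V/def2-TZVP the calculation gives -13.7 kcal/mol, 0.1 kcal/mol away, inside the margin.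

How often such an estimate holds was counted on some computed cases of the class; for further cases it may hold less often.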